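`C[C:6]#[N+:3][S-:9].C[C:4](C)=[CH:8]CC#N>>C[C:6]1=[N:3][S:9][C@H:8](CC#N)[C:4]1(C)C`

`C[C:6]#[N+:3][S-:9].COC[CH:8]=[C:4](C)C>>COC[C@@H:8]1[S:9][N:3]=[C:6](C)[C:4]1(C)C`

One class holds both reactions shown: taken from left to right as drawn, either one is a 1,3-dipolar cycloaddition of a nitrile sulfide to an alkene.

The single change between the two structures is the group on C8: a cyanomethyl group in the cyanomethyl member, a methoxymethyl group in the methoxymethyl member. Each group has a methylene carbon bonded to C8, and that methylene carbon carries a cyano group in the one and a methoxy group in the other. On the left-hand side of each reaction stand two molecules. One is the same in both: a chain of C6, N3 and S9 with a methyl group on C6, a triple bond C6-N3, a formal positive charge on N3 and a formal negative charge on S9. The other is an alkene with a double bond C4-C8; C4 carries two methyl groups, and C8 carries one hydrogen and the changed group. On the right-hand side stands one molecule, a five-membered ring of C6, N3, S9, C8 and C4 with no formal charges. Two new bonds form, C6-C4 and S9-C8. C4-C8 drops to a single bond, and C6-N3 is a double bond on the right-hand side. No pair of bonded atoms is parted. The changed group sits directly on C8 on both sides: on an alkene carbon on the left, on the ring carbon bonded to S9 and C4 on the right.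

Either member's reaction energy is a difference between the separate, relaxed molecules of the two sides: right-hand side less left-hand side; the four reaction energies are electronic energies, computed for the gas phase; reaction energies are ranked with their signs, the more negative being the lower, and not ranked at 1.0 kcal/mol or less apart; structures are not part of the comparison: reactants and products are those optimised at B3LYP-D3(BJ)/def2-SVP for both levels.

At B3LYP/def2-SVP the cyanomethyl member shows a reaction energy of -29.1 kcal/mol, the methoxymethyl member one of -32.4 kcal/mol, so that the methoxymethyl member lies 3.3 kcal/mol lower.

At B3LYP-D3(BJ)/def2-SVP, -41.7 kcal/mol is computed as the reaction energy of the cyanomethyl member, -43.0 kcal/mol as that of the methoxymethyl member; the difference comes to 1.3 kcal/mol, and the lower value belongs to the methoxymethyl member.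

On paper, the methoxymethyl member's reaction forwards and the cyanomethyl member's backwards add up to an exchange, whose energy is the methoxymethyl member's reaction energy less the cyanomethyl member's.

Putting B3LYP-D3(BJ)/def2-SVP in place of B3LYP/def2-SVP shifts the cyanomethyl member's reaction energy by -12.6 kcal/mol and the methoxymethyl member's by -10.6 kcal/mol: the difference goes from -3.3 kcal/mol to -1.3 kcal/mol, a change of 2.0 kcal/mol.

Within the class (1,143 counted pairs from 638 reactions), by size, reaction energies shift by 10.1 kcal/mol in the median and differences change by 0.8 kcal/mol; eight in ten differences change by no more than 1.9 kcal/mol; ranking is possible at B3LYP/def2-SVP for 887 pairs: at B3LYP-D3(BJ)/def2-SVP the ranking comes out the same in 799, opposite in 6, too close to call in 82; the pairs counted for the class include this pair.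

Given a further pair from this class, no correction is applied: the difference at B3LYP/def2-SVP is taken over at B3LYP-D3(BJ)/def2-SVP, and eight times out of ten that misses by 1.9 kcal/mol or less; the ranking is kept in 799 of 887 ranked pairs; a difference changes by 0.8 kcal/mol in the median, a reaction energy on its own shifts by 10.1 kcal/mol: at least twice as much; the 1.9 kcal/mol reflects how the differences scatter, not how accurate either level is.

Carried over unchanged, this pair's difference would be off by 2.0 kcal/mol, outside the 1.9 kcal/mol allowed; the methoxymethyl member stays the lower member, at B3LYP/def2-SVP and at B3LYP-D3(BJ)/def2-SVP.

How often such an estimate holds was counted on some computed cases of the class; for further cases it may hold less often.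

The reaction energies are better taken from ωB97M-V/def2-TZVP, which on the same geometries gives -49.2 kcal/mol for the cyanomethyl member and -50.5 kcal/mol for the methoxymethyl member.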